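`C[c:5]1[nH][c:9](=O)[nH:4][c:8]1N`

Two bonds carry this rearrangement: C9-C5 forms and N4-C9 breaks. The reactant `C[c:5]1[nH][c:9](=O)[nH:4][c:8]1N` is a five-membered ring in which the carbonyl carbon C9 sits between two ring nitrogens, one of them N4. N4 is bonded on its other side to C8, the ring carbon that bears the amino group, and C8 is joined to C5, the ring carbon that bears the methyl group. In the product `[H]/[N:4]=[C:8](\N)[C:5]1(C)N[C:9]1=O` the carbonyl carbon has left N4 and is attached to C5, so a small ring is closed from C5, C9 and the second ring nitrogen. N4 and C8 now stand outside that ring as an amidine unit attached to C5. The drawn structures also show that N4-C8 rises to a double bond, while C8-C5 drops to a single bond. The four atoms N4, C8, C5 and C9 make up the ring of reacting atoms at the transition state.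

The structures leave several matters open. Do the two bonds at C9 change together or one after the other? Where on the path does the transition state lie? How high is the barrier?

Some conventions are needed for what comes next. For the bonding analysis, bond orders are Wiberg bond orders in the IAO basis and charges are IAO charges. For the energies, the level is B3LYP-D3(BJ)/def2-SVP in the gas phase and the energies are given in electronic energy, unless something else is named; a barrier is counted from the minimum at the reactant end of the path.

The path is followed here from the reactant end, with attention on C9 and its two partners, N4 and C5. For a point in the opening part of the stretch the calculation gives that at 26% of the stretch of the path in which the bonds change the electronic energy at B3LYP-D3(BJ)/def2-SVP in the gas phase is 54.4 kcal/mol above the minimum at the reactant end of the path, with C9-C5 at 2.08 Å (bond order 0.08), N4-C9 at 1.64 Å (0.80).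

What matters next is the position of the highest point of the path. According to the calculation, the transition state comes at 60% of the stretch of the path in which the bonds change. The height found there is a barrier of 74.9 kcal/mol in electronic energy above the minimum at the reactant end of the path at B3LYP-D3(BJ)/def2-SVP in the gas phase. A single-point evaluation on the same geometries gives a barrier of 74.2 kcal/mol in electronic energy above the minimum at the reactant end of the path at ωB97M-V/def2-TZVP//B3LYP-D3(BJ)/def2-SVP in the gas phase.

Beyond the saddle point, the thing to inspect is the contact of C9 with C5 and the distance of C9 from the nitrogen it has left. Close to the product end the calculation gives that at 98% of the stretch of the path in which the bonds change the electronic energy at B3LYP-D3(BJ)/def2-SVP in the gas phase is 55.8 kcal/mol above the minimum at the reactant end of the path, with C9-C5 at 1.56 Å (bond order 0.80), N4-C9 at 2.42 Å (0.05).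

There remains the question of sequence for the two bonds at C9, which is settled for the whole path and not for any single point of it. The calculation finds that along the path C9-C5 lags behind N4-C9.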